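Consider the structures as drawn, `CC(C)/[CH:7]=[CH:3]\[CH2:5][N:4]=[N+:8]=[N-:2]>>CC(C)[C@H:7]([CH:3]=[CH2:5])[N:2]=[N+:8]=[N-:4]`. On the left, C7 bears an isopropyl group and a hydrogen and is doubly bonded to C3; C3 is joined to the methylene carbon C5, which holds the azide group through N4, with N8 in the middle and N2 at the outer end. The step drawn here, read from left to right, is a [3,3]-sigmatropic shift of an allylic azide (Winstein rearrangement). The drawing requires two changes at the termini: N2-C7 forms and N4-C5 breaks. In the same step, C5-C3 rises to a double bond and C3-C7 drops to a single bond. The isopropyl group thus stands on the carbon that receives the nitrogen.

How long are the two reacting bonds at the transition state, and which of them has come further? The end points of the path give the scale, with N4-C5 at 1.48 Å at the reactant end of the path and N2-C7 at 1.49 Å at the product end of the path. Between them, the optimised structure has N2-C7 at 2.15 Å and N4-C5 at 2.11 Å at the transition state. The bond orders are of Wiberg's kind, in the IAO basis and the charges are IAO charges, at B3LYP-D3(BJ)/def2-SVP. The calculation assigns a bond order of 0.33 for N2-C7 at the transition state and a bond order of 0.36 for N4-C5. Within the allyl chain, it assigns a bond order of 1.48 for C5-C3 and a bond order of 1.44 for C3-C7, and the azide unit has a bond order of 1.90 for N8-N2 and a bond order of 1.90 for N4-N8. Expressed as progress, N2-C7 has covered 35% of the way to its product bond order, and N4-C5 has covered 62% of the way to its product bond order. At the transition state, N4-C5 is further along than N2-C7. Where, then, does this structure lie between reactant and product? The two forming and breaking bonds have made 49% of their change in bond order on average at the transition state, and the transition state is central. Along the path the bonds change in one stage.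

What happens to the charge on the two atoms that become bonded? The computed values are a charge of -0.20 e on N2 at the reactant end of the path and a charge of -0.12 e on C7. They are followed by a charge of -0.31 e on N2 at the transition state and a charge of -0.02 e on C7.

How high is the climb, and where does the step end? The level is ωB97X-D/def2-TZVP//B3LYP-D3(BJ)/def2-SVP in the gas phase, the energies are given in free energy (harmonic, 1 M) and a barrier is counted from the minimum at the reactant end of the path, unless something else is named. For this step the calculation gives a 29.4 kcal/mol barrier in free energy (harmonic, 1 M) above the minimum at the reactant end of the path at ωB97X-D/def2-TZVP//B3LYP-D3(BJ)/def2-SVP in the gas phase. The path ends with a reaction energy that comes to 1.6 kcal/mol in free energy (harmonic, 1 M) between the minima at the two ends of the path at ωB97X-D/def2-TZVP//B3LYP-D3(BJ)/def2-SVP in the gas phase.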